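Notes to self on this step, the reaction as drawn: `c1c(ccc(-c2c(ncn2C)-c2ccc(OC)cc2)c1)/[CH:9]=[CH:7]/C(=O)NO.C1[CH:5]=[CH:8][CH:2]=[CH:6]1>>n1c(c(-c2ccc(cc2)[C@H:9]2[C@@H:6]3C[C@H:5]([C@@H:7]2C(NO)=O)[CH:8]=[CH:2]3)n(C)c1)-c1ccc(OC)cc1`

The forecaster reasoned that the cyclopentadiene would act as the diene through C5 and C6, with the alkene C9-C7 of the substrate as its partner. It argued that the ring would hold the diene in its reactive shape at no cost. The forecaster expected the carbonyl group on C7 to activate the alkene much as an ester would. It expected the aryl group on C9 to work against this, because its conjugation with the alkene would be lost as C9 pyramidalised. The forecaster thought that the aryl group would also donate some electron density. It judged that attraction between the large substrate and the diene in the gas phase would offset part of that cost. It concluded with one figure for the barrier from these points.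

On the geometry, the forecaster reasoned that an acceptor alone would favour the bond at C9, because that carbon should carry the largest acceptor coefficient. It thought that C9 would be hindered and that its aryl group could favour early bonding at C7. It expected these effects to nearly cancel. The forecaster expected C9-C6 and C7-C5 to be close in length. It expected C7-C5 to be slightly the shorter, because C7 would be less hindered and the aryl group would stabilise the benzylic centre at C9.

The drawing shows a Diels-Alder reaction.

OrbMol v2 (a neural network potential) produced both geometries and energies. The potential imitates ωB97M-V with def2-TZVPD. Geometries and energies both include a correction from a small network trained on like steps at the potential's target DFT level. Barriers are counted from the isolated molecules, in gas-phase electronic energy.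

Overall, the calculation gives a -27.8 kcal/mol reaction energy, between the separated, relaxed molecules of the two sides. How high is the climb? The step comes with an activation barrier of 12.8 kcal/mol. The blind forecast of 15.0 kcal/mol for the barrier ended up 2.2 kcal/mol too high. The barrier is that of one starting conformer.

Now the bonds. As drawn, the reactants have double bonds at C9-C7, C6-C2 and C8-C5 and a single bond at C2-C8. In the product C2-C8 is the double bond, and C9-C7, C6-C2 and C8-C5 are single. Wiberg bond orders and charges were taken from GFN2-xTB. The new bonds carry a bond order of 0.32 for C9-C6 at the saddle and a bond order of 0.33 for C7-C5. The alkene bond of the substrate shows a bond order of 1.43 for C9-C7. In the diene ring the computation finds a bond order of 1.45 for C6-C2, a bond order of 1.41 for C2-C8 and a bond order of 1.45 for C8-C5.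

For scale, the new bonds appear as C9-C6 measuring 1.57 Å at the path's product end and C7-C5 measuring 1.56 Å at the path's end. Then the saddle point itself: the optimised structure shows C9-C6 at 2.21 Å at the saddle point. The guess of 2.28 Å for C9-C6 turned out 0.07 Å too long. The partner bond shows a C7-C5 length of 2.18 Å at the transition state. The guess of 2.20 Å for C7-C5 ended up 0.02 Å too long. The carbonyl group on the alkene lies away from the diene (exo), and the other approach is not told here.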